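`C[CH:8](C)[O:2]/[CH:1]=[N:4]/N`

The oxygen O2 carries an isopropyl group through its carbon C8, and O2 is joined to C1, a carbon that bears one hydrogen. C1 is double-bonded to N4, and N4 carries an amino group. The reaction as drawn is `C[CH:8](C)[O:2]/[CH:1]=[N:4]/N>>C[CH:8](C)[N:4](N)[CH:1]=[O:2]`.

What moves? C8 leaves O2 and ends up on N4: C8-N4 forms and C8-O2 breaks. C1-O2 rises to a double bond and C1-N4 drops to a single bond, so the right-hand side shows a formyl group on N4, which now bears both the isopropyl group and the amino group. The reacting atoms C8, O2, C1 and N4 form a ring of four atoms at the transition state.

What would one expect from these structures? The forecaster reasoned that a saturated carbon moving between O2 and N4 would have to sit over both ends at once. The forecaster judged that crossing to be costly. The forecaster thought that the secondary carbon C8 would bear positive charge well. It expected C8-O2 to stretch and weaken first, and it expected the lone pair on N4 to engage C8 only then. The forecaster concluded that the shift would run in a single stage through one transition state. The forecaster expected that transition state to lie roughly midway, since the gain in energy should pull it earlier while the bond stretching should push it later.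

For all that follows, the level is B3LYP-D3(BJ)/def2-SVP in the gas phase and the energies are given in electronic energy, unless something else is named; a barrier is counted from the minimum at the reactant end of the path. Bond orders are Wiberg bond orders in the IAO basis.

How do C8, O2 and N4 stand on the climb? 24% into the stretch of the path in which the bonds change, the electronic energy at B3LYP-D3(BJ)/def2-SVP in the gas phase stands at 44.6 kcal/mol above the minimum at the reactant end of the path; C8-N4 is 2.44 Å long (bond order 0.10), C8-O2 is 1.98 Å long (0.57).

Where does the transition state lie? The transition state comes at 41% of the stretch of the path in which the bonds change. The blind forecast that the transition state would be central holds: judged by how far the bond changes have come, the transition state is central.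

How high does the path go there? The calculation gives a barrier in electronic energy above the minimum at the reactant end of the path at B3LYP-D3(BJ)/def2-SVP in the gas phase that comes to 53.3 kcal/mol. Beside it stands a barrier in electronic energy above the minimum at the reactant end of the path at ωB97M-V/def2-TZVP//B3LYP-D3(BJ)/def2-SVP in the gas phase that comes to 57.5 kcal/mol. On the height of the crossing, the blind forecast of 48.0 kcal/mol for the barrier in electronic energy above the minimum at the reactant end of the path at B3LYP-D3(BJ)/def2-SVP in the gas phase was 5.3 kcal/mol too low.

Do the bonds at C8 change together or one after the other? C8-O2 reaches half of its change at 32% of the stretch of the path in which the bonds change, while C8-N4 reaches half of its change at 55% of that stretch. Turning to the sequence, the blind forecast that C8-O2 would change before C8-N4 along the path holds: along the path C8-N4 lags behind C8-O2.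

What of the shape of the path as a whole? The forecast that the path would run in one stage holds: the path has a single stage.

Past the saddle point, look again at C8, N4 and O2: 75% into the stretch of the path in which the bonds change, the electronic energy at B3LYP-D3(BJ)/def2-SVP in the gas phase stands at 34.4 kcal/mol above the minimum at the reactant end of the path; C8-N4 is 2.02 Å long (bond order 0.66), C8-O2 is 2.52 Å long (0.04). The point at 75% of that stretch is not the path's end: its energy stands 48.8 kcal/mol above the minimum at the product end of the path. The calculation finds a reaction energy of -14.4 kcal/mol in electronic energy between the minima at the two ends of the path at B3LYP-D3(BJ)/def2-SVP in the gas phase.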